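Question: for the rearrangement `O=[C:9](O[CH:8]=[CH2:4])[O:1]O>>O=[C:9]1O[CH:8]1[CH2:4][O:1]O`, how high is the barrier, how long are the two forming bonds at the saddle point, and where on the path does that saddle point lie?

The forecaster could see the two drawn structures, the bonds that change, the method and the medium; it could see no energy, no length and no bond order. The reactant `[CH2:4]=[CH:8]O[C:9](=O)[O:1]O` is an open chain in which the carbonyl carbon C9 carries the hydroperoxy oxygen O1 and, through the ester oxygen, the vinyl group with C8 and C4. In the product `O=[C:9]1O[CH:8]1[CH2:4][O:1]O`, C9, the ester oxygen and C8 make up a three-membered ring, and C4 holds the hydroperoxy group. C8-C9 forms, C4-O1 forms, and C9-O1 breaks. The double bond C8-C4 drops to a single bond.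

The forecaster reasoned that three bonds changing at once through a bridged arrangement should give poor orbital overlap. It reasoned that closing a small ring around the carbonyl carbon would be costly in energy. The forecaster mistook the bond from the acyl carbon to the peroxide oxygen for a weak one, though the weak bond of a peroxide is O-O, and thought that only this supposed weakness would ease the bond breaking. The barrier was expected to follow from these points. The forecaster argued that a step costing so much energy should have a saddle point resembling the product, so it expected a late one. It reasoned that C4-O1 would form as the supposedly weak C9-O1 loosens, so that C4-O1 should be fairly advanced. The forecaster thought that C8-C9 would be the most costly bond to make, and it expected that bond to lag and to be the longer of the two.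

Now the calculation, beginning with geometry. The reacting atoms C9, C8, C4 and O1 form a ring of four atoms at the saddle point. The optimised structure has C8-C9 at 1.69 Å at the transition state, against C8-C9 at 1.46 Å at the product end of the path. The blind forecast of 2.10 Å for C8-C9 at the transition state is 0.41 Å longer than the calculated value. The other new bond appears with C4-O1 at 1.84 Å. On this second distance, the forecast of 1.90 Å for C4-O1 is 0.06 Å longer than the calculated value and counts as a hit. The forecast that C8-C9 would be the longer of the two forming bonds does not hold: it is the shorter. The breaking bond shows C9-O1 at 1.69 Å, and it starts from C9-O1 at 1.35 Å at the reactant end of the path.

The height of the saddle point needs a convention: energies are given in electronic energy at M06-2X/def2-TZVP//B3LYP-D3(BJ)/def2-SVP in the gas phase, unless something else is named, and a barrier is counted from the minimum at the reactant end of the path. The calculation finds a barrier in electronic energy above the minimum at the reactant end of the path at M06-2X/def2-TZVP//B3LYP-D3(BJ)/def2-SVP in the gas phase that comes to 80.4 kcal/mol. As for that height, the blind forecast of 45.0 kcal/mol for the barrier in electronic energy above the minimum at the reactant end of the path at M06-2X/def2-TZVP//B3LYP-D3(BJ)/def2-SVP in the gas phase lies 35.4 kcal/mol under the calculated value.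

What remains is the place of the saddle point on the path, which is read from bond orders; bond orders are Wiberg bond orders in the IAO basis and charges are IAO charges, at B3LYP-D3(BJ)/def2-SVP. C8-C9 has made 54% of its change in bond order at the transition state, and C4-O1 has made 49% of its change in bond order. C9-O1 has made 49% of its change in bond order, and the three forming and breaking bonds have made 51% of their change in bond order on average. The blind forecast that the transition state would be late does not hold: this is a central transition state.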